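Start with the groups you can read off the drawing: `CS[C:9](=[S:4])[O:3][CH2:6][CH2:5]F>>CS[C:9]([SH:4])=[O:3].F[CH:5]=[CH2:6]`. As drawn, from left to right, this step is a Chugaev elimination.

The reactant is `CS[C:9](=[S:4])[O:3][CH2:6][CH2:5]F`. What sits on C9? Three atoms: the thiocarbonyl sulfur S4, held by a double bond; the sulfur of a methylsulfanyl group, held by a single bond; and the oxygen O3, held by a single bond as well. O3 carries a two-carbon chain. C6 is the methylene carbon of that chain, bonded to O3 and to C5, and it bears two hydrogens. And what is on C5, the end of the chain? You find the fluorine atom and two hydrogens, one of which is called H5 here.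

Which bonds change? Take the named hydrogen: the H5-C5 bond breaks and the new H5-S4 bond forms. Which other bond is lost? C6-O3 breaks, which separates the chain from O3. The remaining three bonds keep their atoms and change their order: C5-C6 rises to a double bond, O3-C9 rises to a double bond, and C9-S4 drops to a single bond. What about the methylsulfanyl group and the fluorine atom? The sulfur of that group stays on C9 and the fluorine stays on C5, and neither of these bonds stands among the changes. At the saddle point, the reacting atoms H5, S4, C9, O3, C6 and C5 form a ring of six atoms.

What comes out? Two molecules: `CS[C:9](=[O:3])[SH:4]`, new in which are the carbonyl group at C9 and the thiol hydrogen on S4, and fluoroethene, `[CH2:6]=[CH:5]F`, with its new double bond between C5 and C6.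

Counted from the reactant at its lowest located minimum; in this class one molecule passes through the saddle point; all at B3LYP-D3(BJ)/def2-SVP in the gas phase, the geometries and harmonic frequencies too. Zero-point energy is what a molecule's vibrations keep at absolute zero; a barrier takes in its change from starting point to saddle point. The barrier goes from 44.0 kcal/mol in electronic energy to 38.8 kcal/mol with zero-point energy: by -5.2 kcal/mol. Over 109 counted reactions of the class: a median of -4.5 kcal/mol, -5.2 kcal/mol to -3.6 kcal/mol for four in five. For a further reaction of the class: its electronic barrier less 4.5 kcal/mol, margin 0.9 kcal/mol: enough in at least four of five counted reactions. Here: 44.0 kcal/mol less 4.5 kcal/mol leaves 39.5 kcal/mol, against 38.8 kcal/mol computed: 0.7 kcal/mol apart, inside the margin.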